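`CC(=O)[N-:7]/[N+:6](C)=[N:4]/C.N#CC[CH:5]=[CH2:1]`

We begin at the board with the ring of five reacting atoms at the saddle point, N4, N6, N7, C5 and C1, in this reaction: `CC(=O)[N-:7]/[N+:6](C)=[N:4]/C.N#CC[CH:5]=[CH2:1]>>CC(=O)[N:7]1[N:6](C)[N:4](C)[CH2:1][C@@H:5]1CC#N`. As drawn, from left to right, this step is a 1,3-dipolar cycloaddition of an azimine to an alkene.

Let us read the partners. In the chain of three nitrogens, N7 carries the acetyl group and the formal negative charge, N6 carries a methyl group and the formal positive charge, and N4 carries the other methyl group. In the alkene, C5 bears the cyanomethyl group and C1 is the methylene end. Two bonds form, N4-C1 and N7-C5. N4-N6 drops to a single bond, and so does C1-C5. The product holds a five-membered ring of N7, N6, N4, C1 and C5.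

The calculation has this saddle point as exo, with the cyanomethyl group as the reference group on the alkene. The saddle point and the minima on both sides are optimised at B3LYP-D3(BJ)/def2-SVP in the gas phase; every other level is a single point on those geometries. How high is the saddle point at the level that found it? What does each of the other levels give, and how far does each barrier lie from that of the geometry's own level?

For the numbers that come now, unless something else is named, an energy here is an electronic energy at B3LYP-D3(BJ)/def2-SVP in the gas phase and a barrier is counted from the separated molecules. The geometry's own level assigns this saddle point a barrier of 5.4 kcal/mol at B3LYP-D3(BJ)/def2-SVP in the gas phase, in electronic energy, above the separated molecules. We take the others in turn, one functional after another and, within each, one basis set after another. The series opens with a barrier of 14.3 kcal/mol at B3LYP/def2-SVP//B3LYP-D3(BJ)/def2-SVP in the gas phase, in electronic energy, above the separated molecules. Beside it we write a barrier of 10.8 kcal/mol at B3LYP-D3(BJ)/def2-TZVP//B3LYP-D3(BJ)/def2-SVP in the gas phase, in electronic energy, above the separated molecules. With a new functional on the board, we have a barrier of 9.8 kcal/mol at M06-2X/6-311+G(d,p)//B3LYP-D3(BJ)/def2-SVP in the gas phase, in electronic energy, above the separated molecules. Then comes a barrier of 12.7 kcal/mol at M06-2X/def2-TZVP//B3LYP-D3(BJ)/def2-SVP in the gas phase, in electronic energy, above the separated molecules. The series closes with a barrier of 4.2 kcal/mol at PBE0-D3(BJ)/def2-SVP//B3LYP-D3(BJ)/def2-SVP in the gas phase, in electronic energy, above the separated molecules.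

Now the other end of the path, the product `CC(=O)N1[C@@H](CC#N)CN(C)N1C` set against the two starting molecules. The geometry's own level assigns the step a -49.3 kcal/mol reaction energy at B3LYP-D3(BJ)/def2-SVP in the gas phase, in electronic energy, between the separate, relaxed molecules of the two sides. The single points, in the same order, open with a -39.1 kcal/mol reaction energy at B3LYP/def2-SVP//B3LYP-D3(BJ)/def2-SVP in the gas phase, in electronic energy, between the separate, relaxed molecules of the two sides. Beside it stands a -39.0 kcal/mol reaction energy at B3LYP-D3(BJ)/def2-TZVP//B3LYP-D3(BJ)/def2-SVP in the gas phase, in electronic energy, between the separate, relaxed molecules of the two sides. The calculation continues with a -51.4 kcal/mol reaction energy at M06-2X/6-311+G(d,p)//B3LYP-D3(BJ)/def2-SVP in the gas phase, in electronic energy, between the separate, relaxed molecules of the two sides. Then we write down a -48.1 kcal/mol reaction energy at M06-2X/def2-TZVP//B3LYP-D3(BJ)/def2-SVP in the gas phase, in electronic energy, between the separate, relaxed molecules of the two sides. The series closes with a -57.4 kcal/mol reaction energy at PBE0-D3(BJ)/def2-SVP//B3LYP-D3(BJ)/def2-SVP in the gas phase, in electronic energy, between the separate, relaxed molecules of the two sides.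

Back to the barrier, and to each single point set beside the geometry's own level, in the order we have used. From B3LYP-D3(BJ)/def2-SVP to B3LYP/def2-SVP//B3LYP-D3(BJ)/def2-SVP the barrier, counted from the separated molecules, rises by 8.9 kcal/mol; both barriers are in electronic energy in the gas phase. For the next pair on the board, from B3LYP-D3(BJ)/def2-SVP to B3LYP-D3(BJ)/def2-TZVP//B3LYP-D3(BJ)/def2-SVP the barrier, counted from the separated molecules, rises by 5.4 kcal/mol; both barriers are in electronic energy in the gas phase. We turn to the new functional, where from B3LYP-D3(BJ)/def2-SVP to M06-2X/6-311+G(d,p)//B3LYP-D3(BJ)/def2-SVP the barrier, counted from the separated molecules, rises by 4.4 kcal/mol; both barriers are in electronic energy in the gas phase. With its other basis set, from B3LYP-D3(BJ)/def2-SVP to M06-2X/def2-TZVP//B3LYP-D3(BJ)/def2-SVP the barrier, counted from the separated molecules, rises by 7.3 kcal/mol; both barriers are in electronic energy in the gas phase. The series ends on one pair more: from B3LYP-D3(BJ)/def2-SVP to PBE0-D3(BJ)/def2-SVP//B3LYP-D3(BJ)/def2-SVP the barrier, counted from the separated molecules, falls by 1.2 kcal/mol; both barriers are in electronic energy in the gas phase.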